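Groups around the reacting atoms first, read straight off the drawing: `c1ccc(C[C@@H]2C[C@@H:3]3[CH:8]=[N:7][C@H:6]2[N:9]=[N:5]3)cc1>>c1ccc(C[C@@H]2C[CH:3]=[CH:8][N:7]=[CH:6]2)cc1.[N:5]#[N:9]`. C3 and C6 are the two bridgeheads of the reactant, and three bridges of two atoms each join them. C3 carries N5, C8 and a ring methylene. C6 carries N9, N7 and the ring carbon that bears the benzyl group. So the benzyl group sits on the carbon next to C6, and the methylene sits next to C3. Those two carbons make up the third bridge, and the phenyl ring is out on the benzyl group, on neither bridgehead.

Now what the two sides demand. C3-N5 breaks and N9-C6 breaks, and N5 with N9 ends up as dinitrogen. In the remaining ring, C3-C8 rises to a double bond, C6-N7 rises to a double bond, and N7-C8 drops to a single bond. The methylene and the benzyl-bearing carbon stay in that product ring, which has six members.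

As drawn, from left to right, this step is a retro-Diels-Alder loss of dinitrogen from the bridged adduct of an azine and an alkene or allene.

The saddle point and the minima on both sides were optimised at B3LYP-D3(BJ)/def2-SVP, and every other level here is a single point on those structures. Open questions for these notes: how high is the barrier, how much energy separates the two sides, and how far do those numbers differ from level to level?

Here the level is B3LYP-D3(BJ)/def2-SVP in the gas phase, energies are told in electronic energy and a barrier is measured from the reactant at its lowest located minimum, save where something else is named.

The starting entry is a 9.3 kcal/mol barrier in electronic energy above the reactant at its lowest located minimum at B3LYP-D3(BJ)/def2-SVP in the gas phase. For the whole step the calculation has a reaction energy of -29.1 kcal/mol in electronic energy between the separate, relaxed molecules of the two sides at B3LYP-D3(BJ)/def2-SVP in the gas phase.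

Now the single points, beginning with the one that keeps the basis set of the optimisation. Computed on those structures, it comes to a 13.1 kcal/mol barrier in electronic energy above the reactant at its lowest located minimum at PBE0-D3(BJ)/def2-SVP//B3LYP-D3(BJ)/def2-SVP in the gas phase. The whole step stands at a reaction energy of -21.1 kcal/mol in electronic energy between the separate, relaxed molecules of the two sides at PBE0-D3(BJ)/def2-SVP//B3LYP-D3(BJ)/def2-SVP in the gas phase. From B3LYP-D3(BJ)/def2-SVP to PBE0-D3(BJ)/def2-SVP//B3LYP-D3(BJ)/def2-SVP the barrier, counted from the reactant at its lowest located minimum, rises by 3.8 kcal/mol; both barriers are in electronic energy in the gas phase.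

Next, a level with a different functional and a different basis set. Its entry is a 12.2 kcal/mol barrier in electronic energy above the reactant at its lowest located minimum at M06-2X/6-311+G(d,p)//B3LYP-D3(BJ)/def2-SVP in the gas phase. Beside that goes a reaction energy of -32.8 kcal/mol in electronic energy between the separate, relaxed molecules of the two sides at M06-2X/6-311+G(d,p)//B3LYP-D3(BJ)/def2-SVP in the gas phase. From B3LYP-D3(BJ)/def2-SVP to M06-2X/6-311+G(d,p)//B3LYP-D3(BJ)/def2-SVP the barrier, counted from the reactant at its lowest located minimum, rises by 2.9 kcal/mol; both barriers are in electronic energy in the gas phase.

Last, the remaining level, again with its own functional and basis set. Here the entry is a 13.1 kcal/mol barrier in electronic energy above the reactant at its lowest located minimum at ωB97M-V/def2-TZVP//B3LYP-D3(BJ)/def2-SVP in the gas phase. For the two sides I note a reaction energy of -32.6 kcal/mol in electronic energy between the separate, relaxed molecules of the two sides at ωB97M-V/def2-TZVP//B3LYP-D3(BJ)/def2-SVP in the gas phase. From B3LYP-D3(BJ)/def2-SVP to ωB97M-V/def2-TZVP//B3LYP-D3(BJ)/def2-SVP the barrier, counted from the reactant at its lowest located minimum, rises by 3.8 kcal/mol; both barriers are in electronic energy in the gas phase.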